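`COC(OC)/[C:1](=[N:5]\C)[O:6][c:8]1ccccc1>>COC(OC)[C:1]([N:5](C)[c:8]1ccccc1)=[O:6]`

`CCC/[C:1](=[N:5]\C)[O:6][c:8]1ccccc1>>CCC[C:1]([N:5](C)[c:8]1ccccc1)=[O:6]`

Each of the two reactions drawn here, read from left to right, is a Chapman rearrangement.

Same in both: the reacting core. C1 carries N5 through a double bond and O6 through a single bond. N5 bears a methyl group, and O6 bears a phenyl ring through the ring carbon C8. Each reactant is an open-chain phenyl imidate.

The bond changes are shared as well. C8-N5 forms and C8-O6 breaks in the same step, and the phenyl ring ends up on N5 with its six carbons intact. O6-C1 rises to a double bond and C1-N5 drops to a single bond. The methyl group stays on N5.

One group differs: the third substituent on C1. In the dimethoxymethyl member it is a carbon carrying one hydrogen and two methoxy groups. In the propyl member it is an unbranched chain of three carbons, joined to C1 through its methylene end. C1 is an end of neither the bond that forms nor the bond that breaks, but it is next to both N5 and O6, the two atoms that trade places at C8. So the varied group sits one atom away from those ends. The two methoxy oxygens take part in no bond change as drawn.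

Each product is a tertiary amide, with C1 as the carbonyl carbon and O6 as its oxygen. N5 now carries the methyl group, the phenyl ring and C1. The group on C1 comes through each reaction unchanged.

All barriers here come from one level, B3LYP-D3(BJ)/def2-SVP, in the gas phase; which barrier is the lower is said only for gaps over 1.0 kcal/mol; the two barriers have the same kind of zero: the reactant at its lowest located minimum; the geometries come from B3LYP-D3(BJ)/def2-SVP for both kinds of energy, the harmonic frequencies from the same level; 298.15 K and 1 atm, ideal gas, are the conditions of the free energies.

In electronic energy one finds a barrier of 41.1 kcal/mol for the dimethoxymethyl member and of 40.9 kcal/mol for the propyl member: 0.2 kcal/mol apart, and so too close to call.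

The dimethoxymethyl member comes to a barrier of 40.7 kcal/mol in free energy, the propyl member to one of 39.1 kcal/mol; the gap is 1.6 kcal/mol, and the lower barrier is the propyl member's.

Between electronic energy and free energy the two barriers move by -0.4 kcal/mol (the dimethoxymethyl member) and -1.8 kcal/mol (the propyl member); the propyl member's barrier less the dimethoxymethyl member's makes a gap of -0.2 kcal/mol before the change and of -1.6 kcal/mol after, a move of 1.4 kcal/mol.

With 178 pairs of 132 reactions of this class counted, a gap moves by 0.5 kcal/mol in the median where a barrier moves by 1.0 kcal/mol (sizes alone), and by 0.9 kcal/mol or less in eight pairs of ten; among the 99 pairs with a called gap in electronic energy the order is the same in free energy for 79, the other way round for none and too close to call for 20; the count takes in this pair too.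

Should a further pair of this class come up, the gap in free energy is usually found within 0.9 kcal/mol of the gap in electronic energy; the barriers themselves move at least twice as far: 1.0 kcal/mol in the median against 0.5 kcal/mol; how true the harmonic treatment is lies outside these numbers.

Worked on this pair: a move of 1.4 kcal/mol, beyond the allowance of 0.9 kcal/mol; and an order that cannot be called in electronic energy is called in free energy: the lower barrier is the propyl member's.

How often such an estimate holds was counted on some computed cases of the class; for further cases it may hold less often.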